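Let us start with what sits on the reacting atoms in `C[BH-:1](C)/[O+:2]=[CH:9]/Cc1cccc(C#N)c1>>C[B:1](C)[O:2][CH2:9]Cc1cccc(C#N)c1`. On the left, B1 carries two methyl groups and H1 and is bonded to O2, and the drawing puts a formal negative charge on B1 and a formal positive charge on O2. O2 is double-bonded to C9. C9 carries one hydrogen and a methylene group, and that methylene group leads to a benzene ring with a cyano group meta to it. On the right, the former H1 sits on C9, which now carries two hydrogens, and O2 stands between B1 and C9 with the formal charges gone. So H1-C9 forms, B1-H1 breaks, and C9-O2 drops to a single bond.

As drawn, from left to right, this step is a hydride shift from boron to carbon in the Lewis adduct of a borane and a carbonyl compound.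

How high is the saddle point between these two minima? Does that height depend on the kind of energy we quote, and on the level we quote it at? And what does a surrounding continuum do to it?

To begin, barriers are counted from the reactant at its lowest located minimum; unless something else is named they are given in electronic energy, in the gas phase, at ωB97M-V/def2-TZVP//B3LYP-D3(BJ)/def2-SVP. The calculation puts the saddle point at a 9.7 kcal/mol barrier in electronic energy above the reactant at its lowest located minimum at ωB97M-V/def2-TZVP//B3LYP-D3(BJ)/def2-SVP in the gas phase.

Now we walk through the kinds of energy, keeping the same saddle point. Zero-point energy comes in first, and we write an 8.9 kcal/mol barrier in electronic energy with zero-point energy above the reactant at its lowest located minimum at ωB97M-V/def2-TZVP//B3LYP-D3(BJ)/def2-SVP in the gas phase. Enthalpy comes next, with an 8.6 kcal/mol barrier in enthalpy above the reactant at its lowest located minimum at ωB97M-V/def2-TZVP//B3LYP-D3(BJ)/def2-SVP in the gas phase.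

The free energy of activation is the difference in Gibbs free energy between the saddle point and the reactant, the quantity that enters the rate constant in transition state theory. For our step we have a 9.5 kcal/mol barrier in free energy (harmonic, 1 atm) above the reactant at its lowest located minimum at ωB97M-V/def2-TZVP//B3LYP-D3(BJ)/def2-SVP in the gas phase. Changing the treatment of the low modes, we write a 9.3 kcal/mol barrier in free energy (low modes after Grimme, 1 atm) above the reactant at its lowest located minimum at ωB97M-V/def2-TZVP//B3LYP-D3(BJ)/def2-SVP in the gas phase. Then comes the standard state: the harmonic treatment gives a 9.5 kcal/mol barrier in free energy (harmonic, 1 M) above the reactant at its lowest located minimum at ωB97M-V/def2-TZVP//B3LYP-D3(BJ)/def2-SVP in the gas phase, and the Grimme treatment gives a 9.3 kcal/mol barrier in free energy (low modes after Grimme, 1 M) above the reactant at its lowest located minimum at ωB97M-V/def2-TZVP//B3LYP-D3(BJ)/def2-SVP in the gas phase.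

Let us go back to electronic energy, hold the structures still and change the method.

Keeping the structures of the saddle point and of the minima on both sides as B3LYP-D3(BJ)/def2-SVP gave them, the barrier in electronic energy above the reactant at its lowest located minimum in the gas phase is 10.7 kcal/mol at B3LYP-D3(BJ)/def2-SVP, 10.6 kcal/mol at B3LYP-D3(BJ)/6-31G(d), 9.6 kcal/mol at PBE0-D3(BJ)/def2-SVP, 9.6 kcal/mol at ωB97X-D/def2-TZVP and 9.7 kcal/mol at ωB97M-V/def2-TZVP. Taking the shifts one at a time, set against B3LYP-D3(BJ)/def2-SVP, B3LYP-D3(BJ)/6-31G(d)//B3LYP-D3(BJ)/def2-SVP moves the barrier, counted from the reactant at its lowest located minimum, by 0.1 kcal/mol, which counts as about the same, both in electronic energy in the gas phase. Next on the board, set against B3LYP-D3(BJ)/def2-SVP, PBE0-D3(BJ)/def2-SVP//B3LYP-D3(BJ)/def2-SVP lowers the barrier, counted from the reactant at its lowest located minimum, by 1.1 kcal/mol, both in electronic energy in the gas phase. Last of the three, set against B3LYP-D3(BJ)/def2-SVP, ωB97X-D/def2-TZVP//B3LYP-D3(BJ)/def2-SVP lowers the barrier, counted from the reactant at its lowest located minimum, by 1.1 kcal/mol, both in electronic energy in the gas phase.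

Now the continuum models, four entries in all. We begin with going from the gas phase to a conductor-like polarizable continuum model of toluene at B3LYP-D3(BJ)/def2-SVP, in electronic energy, raises the barrier, counted from the reactant at its lowest located minimum, by 1.4 kcal/mol; that is our first entry. Staying with that medium, going from the gas phase to the SMD (solvation model based on density) continuum model of toluene at B3LYP-D3(BJ)/def2-SVP, in electronic energy, raises the barrier, counted from the reactant at its lowest located minimum, by 1.5 kcal/mol. Then we change the medium: going from the gas phase to a conductor-like polarizable continuum model of acetonitrile at B3LYP-D3(BJ)/def2-SVP, in electronic energy, raises the barrier, counted from the reactant at its lowest located minimum, by 2.6 kcal/mol. Staying there, going from the gas phase to the SMD (solvation model based on density) continuum model of acetonitrile at B3LYP-D3(BJ)/def2-SVP, in electronic energy, raises the barrier, counted from the reactant at its lowest located minimum, by 3.4 kcal/mol.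

Where does the step lead?

The step has a -50.3 kcal/mol reaction energy in electronic energy between the minima at the two ends of the path at B3LYP-D3(BJ)/def2-SVP in the gas phase. It also has a -50.4 kcal/mol reaction energy in electronic energy between the minima at the two ends of the path at ωB97M-V/def2-TZVP//B3LYP-D3(BJ)/def2-SVP in the gas phase.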